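`C[C:4]#[N+:8][CH2-:6].C/[CH:2]=[CH:3]/OC(F)(F)F>>C[C:4]1=[N:8][CH2:6][C@H:3](OC(F)(F)F)[C@H:2]1C`

`C[C:4]#[N+:8][CH2-:6].C/[CH:2]=[CH:3]/CC#N>>C[C:4]1=[N:8][CH2:6][C@@H:3](CC#N)[C@@H:2]1C`

As drawn, from left to right, either reaction is a 1,3-dipolar cycloaddition of a nitrile ylide to an alkene.

One change separates the two structures: the group on C3, an alkene carbon that takes on a new bond in the reaction. In the trifluoromethoxy member an oxygen links C3 to a carbon bearing three fluorines; in the cyanomethyl member a methylene links C3 to a cyano group. The rest is shared. The nitrile ylide is one and the same molecule for both: a methyl on C4, C4 triple-bonded to N8, and N8 joined to the methylene carbon C6, with a formal positive charge on N8 and a formal negative charge on C6. The alkene carries a methyl on C2, trans to the varied group across C2-C3. In both members two bonds form, C4-C2 and C6-C3, and C2-C3 drops to a single bond; no bond is drawn as breaking. Each product is a ring of five atoms, four carbons and one nitrogen. In it N8 is double-bonded to C4, C6 is a ring methylene, and C2 and C3 are stereocentres as drawn.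

The two barriers have the same kind of zero: the separated molecules; no lower barrier is named where the two lie within 1.0 kcal/mol; the numbers compared are electronic energies at B3LYP-D3(BJ)/def2-SVP; each structure is the one optimised in the gas phase, with the solvent model added by a single-point calculation.

The barriers in the gas phase are 4.6 kcal/mol for the trifluoromethoxy member and 2.7 kcal/mol for the cyanomethyl member: the cyanomethyl member has the lower barrier, by 1.9 kcal/mol.

The trifluoromethoxy member comes to a barrier of 6.3 kcal/mol in a conductor-like polarizable continuum model of acetonitrile, the cyanomethyl member to one of 5.2 kcal/mol; the gap is 1.1 kcal/mol, and the lower barrier is the cyanomethyl member's.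

The barriers move by +1.7 kcal/mol for the trifluoromethoxy member and by +2.5 kcal/mol for the cyanomethyl member between the gas phase and the conductor-like model of acetonitrile; the gap between the two, counted as the cyanomethyl member's barrier less the trifluoromethoxy member's, changes from -1.9 kcal/mol to -1.1 kcal/mol, by 0.8 kcal/mol.

Taking the counted pairs of the class together, 128 pairs of 130 reactions, by size, the median move is 2.0 kcal/mol for a barrier and 0.5 kcal/mol for a gap, and eight gaps of ten move by 1.0 kcal/mol or less; of the 94 pairs with a called gap in the gas phase the order is the same in the conductor-like model of acetonitrile for 87, the other way round for none and too close to call for 7; this pair is one of those counted.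

When a further pair of the class is taken up, carry the gap over from the gas phase to the conductor-like model of acetonitrile unchanged and allow 1.0 kcal/mol, which covers eight cases of ten; a single barrier is another matter: its median move, 2.0 kcal/mol, is at least twice the gap's, 0.5 kcal/mol; what is counted is what the change of medium does to a pair's gap, not the error of the continuum model.

For this pair the gap's move is 0.8 kcal/mol: within the 1.0 kcal/mol that covers eight cases of ten; the pair's order holds: the cyanomethyl member has the lower barrier in the gas phase and in the conductor-like model of acetonitrile.

How often such an estimate holds was counted on some computed cases of the class; for further cases it may hold less often.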